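Start with the bonds that have to be made and broken, and read them off this drawing: `C[C:7](C)=[CH:2][CH2:6][O:1][S@:4](=O)c1ccco1>>C[C:7](C)([CH:2]=[CH2:6])[S@@:4](=O)(c1ccco1)=[O:1]`. The step drawn here, read from left to right, is a [2,3] rearrangement of an allyl sulfinate to an allyl sulfone. Which bonds are they? C7-S4 is the new bond, and C6-O1 is lost. What is the molecule on the left? It is the allyl sulfinate: S4 carries one doubly bonded oxygen, a furan ring through the ring carbon next to the ring oxygen, and O1, and O1 links S4 to the methylene carbon C6. C6 is joined to C2, which bears one hydrogen and is doubly bonded to C7, and C7 carries two methyl groups. And the molecule on the right? It is the allyl sulfone: S4 holds two doubly bonded oxygens, one of them O1, along with the furan ring and C7. C7 carries S4, two methyl groups and C2. C7-C2 drops to a single bond. C2-C6 rises to a double bond, with C6 as a methylene end. O1-S4 rises to a double bond. The energies are electronic, in the gas phase; the geometries come from B3LYP-D3(BJ)/def2-SVP and stay the same at both levels; by reaction energy is meant the difference between the reactant and the product, each at its lowest located minimum. At M06-2X/def2-TZVP this step's reaction energy is -4.9 kcal/mol; at ωB97M-V/def2-TZVP it is -7.6 kcal/mol, a shift of -2.7 kcal/mol. For this class (97 counted steps), the median shift is -2.1 kcal/mol, with eight of ten between -2.4 kcal/mol and -1.8 kcal/mol; this step is among those counted and lies under that span. As to a further step of the class, the estimate of the reaction energy at ωB97M-V/def2-TZVP is the value at M06-2X/def2-TZVP less 2.1 kcal/mol, give or take 0.3 kcal/mol, as far as that span reaches from the median; the margin is on the shift between the two levels alone, not on how accurate either level is. This step by the rule: -4.9 kcal/mol less 2.1 kcal/mol comes to -7.0 kcal/mol; the value computed at ωB97M-V/def2-TZVP is -7.6 kcal/mol, 0.6 kcal/mol away, outside the margin.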